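`N#Cc1cc(-c2ccc[c:1]([C@@H:2]3[CH2:3][NH:5][CH2:7][CH2:6][O:8]3)c2)ccc1N`

I start with the ring C2-C3-N5-C7-C6-O8, the part that moves, in this molecule: `N#Cc1cc(-c2ccc[c:1]([C@@H:2]3[CH2:3][NH:5][CH2:7][CH2:6][O:8]3)c2)ccc1N`. OrbMol v2 (a neural network potential) gave both geometries and energies. I trace the ring: O8 bonds to C2 and C6, and N5 bonds to C3 and C7 and carries H5. The step is a morpholine ring moving out of its chair. C1 belongs to the benzene ring on C2. In the chair, C1 on C2 is equatorial and H5 on N5 is equatorial. The nitrile and the amino group sit on the far benzene ring. A chair stands at the start and a boat-like form at the end.

The forecaster began from the cost of taking any saturated ring of this kind out of its chair, with torsions forced through near-eclipsed arrangements at the top and some eclipsing left in the twist-boat. With O8 and N5 in place of ring carbons, the forecaster reasoned, some hydrogen eclipsing went away, but shorter bonds stiffened the ring, which pointed to a result near the all-carbon case, perhaps a little higher at the end. The aryl group on C2 seemed able to stay pseudo-equatorial in the twist-boat and keep rotating beside O8, adding little strain. The remote biaryl portion looked like a spectator, held away from the ring by its meta attachment. Across the ring, the forecaster weighed a faint repulsion between the lone pairs of N5 and O8 against a weak attraction of an inward-pointing H5 to O8. N5 could also adjust its pyramid to help the ring find its best twist, and these effects were judged to roughly cancel. The forecaster then committed to one figure for the barrier and one for the end form, both in the range of the carbocycle.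

Now the calculation. I want the energies first. The zero is the starting form, with gas-phase electronic energy, unless said otherwise. I find a barrier of 11.0 kcal/mol in electronic energy. A single starting conformer stands behind the barrier. The guess for the barrier in electronic energy, 10.5 kcal/mol, came out 0.5 kcal/mol too low. Counted from the start, the final form is 7.5 kcal/mol higher in electronic energy. The guess of 6.5 kcal/mol for the end minus the start in electronic energy proved 1.0 kcal/mol too low. I also read off a barrier of 3.5 kcal/mol in electronic energy for the way back. With thermal terms added, this step carries a free energy barrier of 10.8 kcal/mol at 298 K (low modes after Grimme). The free energy of the step at 298 K comes to 7.1 kcal/mol. At the transition state the total pucker of the ring comes to 0.62 Å; it is 0.58 Å in the chair and 0.75 Å in the boat-like form. The potential stands in for ωB97M-V with def2-TZVPD. In the chair the angle sum at N5 is about 330°, at the saddle point 329°, in the boat-like form about 335°. Other ways out of this chair, and the other chair, were not computed.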